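On seeing `ClC=[C:3]=[O:9].O=[C:2]=[CH:1]Br>>O=[C:2]1[O:9]/[C:3](=C\Cl)[C@@H:1]1Br`, the forecaster thought of a four-membered ring closing between the two molecules. The step drawn here, read from left to right, is a [2+2] cycloaddition of two ketenes to a 4-alkylidene beta-lactone (the diketene type). Partner A is `[O:9]=[C:3]=CCl`, which bears C3 and O9, and partner B is `O=[C:2]=[CH:1]Br`, which bears C1 and C2.

As drawn, two bonds form, C1-C3 and C2-O9, and no bond breaks. C1-C2 drops to a single bond, and C3-O9 drops to a single bond as well. In the drawn product the ring holds C1, C2, O9 and C3. Bromine stays on C1, C2 keeps its carbonyl oxygen, and C3 carries an exocyclic double bond to the carbon that bears chlorine.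

The forecaster reasoned that the central carbon C3 of partner A should be strongly electrophilic. It thought the chlorine would pull electron density away and sharpen that character. It expected C1, the terminal carbon of partner B, to behave as the nucleophilic end. The forecaster concluded that C1-C3 should form first and be far advanced at the saddle point. The forecaster expected C2-O9 to lag well behind and still be long there. It pictured O9 swinging toward C2 during this lag. The forecaster argued that two independent molecules would lose considerable entropy in a tight, ordered four-centre arrangement. It expected the electronic cost of making a four-membered ring along a lopsided path to come on top of that entropy cost. The forecaster inferred its figure for the free energy of activation from those two costs added together. The forecaster judged the saddle point central because one bond would be nearly made while the other would be barely begun.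

The calculation locates a saddle point with a single imaginary frequency of 269i cm-1. It has C1-C3 at 1.76 Å at the transition state, and the forecast of 1.95 Å for C1-C3 was 0.19 Å too long. At the oxygen end the geometry shows C2-O9 at 2.67 Å. The forecast of 2.45 Å for C2-O9 was 0.22 Å too short. The finished ring, by comparison, has C1-C3 at 1.50 Å at the product end of the path and C2-O9 at 1.39 Å.

How far have the bonds come at this point? To put numbers on that, the bond orders are of Wiberg's kind, in the IAO basis and the charges are IAO charges, at B3LYP-D3(BJ)/def2-SVP. The two new bonds stand at a bond order of 0.58 for C1-C3 at the transition state and a bond order of 0.09 for C2-O9. The two drawn double bonds that change show a bond order of 1.27 for C1-C2 and a bond order of 1.59 for C3-O9. Expressed as progress, C1-C3 has made 58% of its change in bond order, and C2-O9 has made 8% of its change in bond order. The two forming bonds have made 33% of their change in bond order on average, and the calculation assigns a synchronicity of 0.26 at the transition state. The blind forecast that the transition state would be central does not hold: the transition state is early. The path has a single stage, and along the path C2-O9 lags behind C1-C3. Of the stretching of the two forming bonds in the imaginary mode, C1-C3 makes up 80%.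

Charge also moves between the molecules in this structure: partner A has taken up 0.38 e of charge at the transition state, and partner B has given up 0.38 e of charge at the transition state. Partner A's oxygen shows -0.27 e on O9 at the reactant end of the path, then -0.47 e on O9 at the transition state. On the frontier orbitals, the gap from the HOMO of partner A to the LUMO of partner B at B3LYP-D3(BJ)/def2-SVP, 4.2 eV, and the gap from the HOMO of partner B to the LUMO of partner A at B3LYP-D3(BJ)/def2-SVP, 4.4 eV, are about the same.

The energy of the step comes next. Unless something else is named, an energy here is a free energy (harmonic, 1 M) at ωB97M-V/def2-TZVP on geometries from B3LYP-D3(BJ)/def2-SVP in the gas phase, and a barrier is counted from the separated molecules. Splitting the electronic climb into its parts gives one more view. The electronic distortion energy of partner B at B3LYP-D3(BJ)/def2-SVP in the gas phase, 9.2 kcal/mol, is smaller than that of partner A, 20.1 kcal/mol. The 20.1 kcal/mol of electronic energy to distort partner A, the 9.2 kcal/mol of electronic energy to distort partner B and the electronic interaction energy of -18.1 kcal/mol between them add up to the barrier of 11.2 kcal/mol in electronic energy above the separated molecules at B3LYP-D3(BJ)/def2-SVP in the gas phase. Two continuum media were also tried on the electronic climb. Going from the gas phase to the SMD (solvation model based on density) continuum model of toluene at B3LYP-D3(BJ)/def2-SVP, in electronic energy, lowers the barrier, counted from the separated molecules, by 2.5 kcal/mol. Going from the gas phase to the SMD (solvation model based on density) continuum model of acetonitrile at B3LYP-D3(BJ)/def2-SVP, in electronic energy, lowers the barrier, counted from the separated molecules, by 5.2 kcal/mol. Over the whole step the calculation has a reaction energy in free energy (harmonic, 1 M) between the separate, relaxed molecules of the two sides at ωB97M-V/def2-TZVP//B3LYP-D3(BJ)/def2-SVP in the gas phase that comes to -20.8 kcal/mol. For the climb in free energy, keeping the structures of the saddle point and of the minima on both sides as B3LYP-D3(BJ)/def2-SVP gave them, the barrier in free energy (harmonic, 1 M) above the separated molecules in the gas phase is 22.3 kcal/mol at B3LYP-D3(BJ)/def2-SVP, 25.4 kcal/mol at B3LYP/6-31G(d), 20.2 kcal/mol at PBE0-D3(BJ)/def2-SVP, 26.3 kcal/mol at ωB97X-D/def2-SVP and 24.7 kcal/mol at ωB97M-V/def2-TZVP. The blind forecast of 32.0 kcal/mol for the barrier in free energy (harmonic, 1 M) above the separated molecules at ωB97M-V/def2-TZVP//B3LYP-D3(BJ)/def2-SVP in the gas phase was 7.3 kcal/mol too high.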